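Two cyano groups and a phenyl group are the substituents on the reactant, and all three sit on alkene carbons bonded to a bridgehead: `N#C[C:4]1=[C:10](C#N)[C@H:3]2[CH2:7][CH2:6][C@@H:11]1[CH:8]=[C:5]2c1ccccc1>>N#C[c:4]1[c:10](C#N)[cH:3][c:5](-c2ccccc2)[cH:8][cH:11]1.[CH2:7]=[CH2:6]`.

The step drawn here, read from left to right, is a retro-Diels-Alder loss of an alkene from a bicyclooctadiene to an arene.

The reactant has three bridges between the bridgeheads C3 and C11, each of which bears one hydrogen. One bridge is saturated: two methylene carbons joined by a single bond, with C7 bonded to C3 and C6 bonded to C11. Another bridge is the double bond C10-C4. C10 is bonded to C3 and C4 to C11, and each carries a cyano group, so the two cyano groups stand on adjacent carbons. The remaining bridge is the double bond C8-C5. C5 is bonded to C3 and carries the phenyl group, while C8, bonded to C11, carries one hydrogen. Any two of the bridges make a six-membered ring with the bridgeheads.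

Between reactant and products two bonds break, C3-C7 and C11-C6, and both belong to the saturated bridge. C6-C7 rises to a double bond, and that bridge leaves as ethene, with two hydrogens on each carbon. No bond forms between atoms that were apart in the reactant: every other change is a change of order between atoms already bonded. The ring of C3, C10, C4, C11, C8 and C5 remains. C3-C10, C3-C5, C4-C11 and C11-C8 gain double-bond character, while C10-C4 and C8-C5, drawn as double bonds in the reactant, become bonds of that ring, now drawn as a benzene ring. This new arene carries its cyano groups on C4 and C10, its phenyl group on C5, and one hydrogen each on C3, C8 and C11.

Both barriers count from the reactant at its lowest located minimum, at B3LYP-D3(BJ)/def2-SVP in the gas phase, with geometries and harmonic frequencies of that level; in this class one molecule passes through the saddle point. Zero-point energy is what a molecule's vibrations keep at absolute zero; a barrier takes in its change from starting point to saddle point. In electronic energy 30.8 kcal/mol, with zero-point energy 27.9 kcal/mol: this reaction's correction comes to -2.9 kcal/mol. 113 reactions counted for the class: a median correction of -2.7 kcal/mol, four in five between -3.0 kcal/mol and -2.5 kcal/mol. Taking 2.7 kcal/mol off the electronic barrier of each of these reactions gave the one with zero-point energy to within 0.3 kcal/mol in at least four cases in five: the margin to keep. 30.8 kcal/mol less 2.7 kcal/mol leaves 28.1 kcal/mol; computed: 27.9 kcal/mol; the gap, 0.2 kcal/mol, lies inside the margin.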